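The two partners of this case are `COC[N:1]=[N+:4]=[N-:5]` and `[CH2:7]=[CH:2]N(C)C`. In the first, a chain of three nitrogen atoms, N1, N4 and N5, hangs from a methylene group that also carries a methoxy group; N1 is the nitrogen bonded to that methylene, N4 bears the formal positive charge and the terminal N5 the formal negative one. In the second, a dimethylamino group sits on C2 of a carbon-carbon double bond, and C7 is the unsubstituted methylene end. With labels the step is `COC[N:1]=[N+:4]=[N-:5].CN(C)[CH:2]=[CH2:7]>>COC[N:1]1[N:4]=[N:5][C@@H:2](N(C)C)[CH2:7]1`.

The drawn structures fix what has to happen. N1-C7 forms and N5-C2 forms, so the substituted nitrogen is joined to the methylene end and the terminal nitrogen to the carbon that carries the dimethylamino group. C7-C2 drops to a single bond, and so does N1-N4. The product `COC[N:1]1[CH2:7][C@H:2](N(C)C)[N:5]=[N:4]1` is a five-membered heterocycle that keeps a nitrogen-nitrogen double bond between N4 and N5. At the saddle point the reacting atoms form a ring of five atoms.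

All stationary points, the saddle point and the minima on both sides of it, were optimised at B3LYP-D3(BJ)/def2-SVP; each other level enters as a single point on those structures. Two questions are open. How high is the barrier of this cycloaddition at each of the other levels? And by how much does each of these values differ from that of the geometry's own level?

On convention, what follows is electronic energy at B3LYP-D3(BJ)/def2-SVP in the gas phase wherever nothing else is named, with each barrier counted from the separated molecules. For the barriers, the barrier in electronic energy above the separated molecules in the gas phase, always with the saddle point and the minima on both sides as optimised at B3LYP-D3(BJ)/def2-SVP, comes to 17.3 kcal/mol at B3LYP-D3(BJ)/def2-SVP, 21.1 kcal/mol at PBE0-D3(BJ)/def2-TZVP, 24.7 kcal/mol at ωB97M-V/def2-TZVP and 22.9 kcal/mol at ωB97X-D/6-311+G(d,p).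

The energy of the step as a whole is taken in the same order of levels. The geometry's own level yields a reaction energy in electronic energy between the separate, relaxed molecules of the two sides at B3LYP-D3(BJ)/def2-SVP in the gas phase that comes to -26.1 kcal/mol. Next stands a reaction energy in electronic energy between the separate, relaxed molecules of the two sides at PBE0-D3(BJ)/def2-TZVP//B3LYP-D3(BJ)/def2-SVP in the gas phase that comes to -28.1 kcal/mol. Then comes a reaction energy in electronic energy between the separate, relaxed molecules of the two sides at ωB97M-V/def2-TZVP//B3LYP-D3(BJ)/def2-SVP in the gas phase that comes to -29.4 kcal/mol. The remaining level has a reaction energy in electronic energy between the separate, relaxed molecules of the two sides at ωB97X-D/6-311+G(d,p)//B3LYP-D3(BJ)/def2-SVP in the gas phase that comes to -30.4 kcal/mol.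

What remains is the shift of the barrier against the geometry's own level. In electronic energy in the gas phase, the change from B3LYP-D3(BJ)/def2-SVP to PBE0-D3(BJ)/def2-TZVP//B3LYP-D3(BJ)/def2-SVP raises the barrier, counted from the separated molecules, by 3.8 kcal/mol. In electronic energy in the gas phase, the change from B3LYP-D3(BJ)/def2-SVP to ωB97M-V/def2-TZVP//B3LYP-D3(BJ)/def2-SVP raises the barrier, counted from the separated molecules, by 7.4 kcal/mol. In electronic energy in the gas phase, the change from B3LYP-D3(BJ)/def2-SVP to ωB97X-D/6-311+G(d,p)//B3LYP-D3(BJ)/def2-SVP raises the barrier, counted from the separated molecules, by 5.6 kcal/mol.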